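The structures come first, `C1C[N+:7]([O-:8])=[CH:9]C1.C/[CH:5]=[CH:3]/[N+](=O)[O-]>>C[C@H:5]1[C@H:9]2CCC[N:7]2[O:8][C@@H:3]1[N+](=O)[O-]`, and they say which groups sit where. In the left-hand molecule, C9 carries one hydrogen and is double-bonded to N7. N7 has a formal positive charge and bears O8, which has a formal negative charge. Three methylene groups close the ring between N7 and C9. In the alkene, C5 carries the methyl group and C3 carries the nitro group. The partners must meet at two places: C9-C5 forms and O8-C3 forms. C9-N7 drops to a single bond, and C5-C3 drops to a single bond. On the right, O8 remains bonded to N7, the methyl group is still on C5 and the nitro group is still on C3. O8, N7, C9, C5 and C3 now stand in a second ring, which shares C9-N7 with the original ring.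

The step drawn here, read from left to right, is a 1,3-dipolar cycloaddition of a nitrone to an alkene.

At the saddle point of this step, the reacting atoms form a ring of five atoms, and the shape is exo, with the nitro group as the reference group.

Nothing in the drawing says how high the barrier is, so what has to be known? How high is it? How far does that number differ when the level changes on the same structures? And what becomes of the reaction energy? The saddle point and the minima on both sides were optimised at B3LYP-D3(BJ)/def2-SVP, and every other level named here is a single point on those geometries. The level is B3LYP-D3(BJ)/def2-SVP in the gas phase, the energies are given in electronic energy and a barrier is counted from the separated molecules, unless something else is named.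

A careful reader asks for the shifts before the barriers. Two of the other levels keep the basis set of the optimisation. For the first of these, in electronic energy in the gas phase, the change from B3LYP-D3(BJ)/def2-SVP to PBE0-D3(BJ)/def2-SVP//B3LYP-D3(BJ)/def2-SVP lowers the barrier, counted from the separated molecules, by 2.1 kcal/mol. For the second, in electronic energy in the gas phase, the change from B3LYP-D3(BJ)/def2-SVP to ωB97X-D/def2-SVP//B3LYP-D3(BJ)/def2-SVP raises the barrier, counted from the separated molecules, by 1.3 kcal/mol. The remaining two use a different basis set as well. For the first of that pair, in electronic energy in the gas phase, the change from B3LYP-D3(BJ)/def2-SVP to ωB97X-D/6-311+G(d,p)//B3LYP-D3(BJ)/def2-SVP raises the barrier, counted from the separated molecules, by 4.8 kcal/mol. For the second, in electronic energy in the gas phase, the change from B3LYP-D3(BJ)/def2-SVP to M06-2X/6-311+G(d,p)//B3LYP-D3(BJ)/def2-SVP raises the barrier, counted from the separated molecules, by 3.9 kcal/mol.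

What, then, are the barriers themselves? The optimisation's own level gives a barrier of 4.3 kcal/mol at B3LYP-D3(BJ)/def2-SVP in the gas phase, in electronic energy, above the separated molecules. In the same order as the shifts, the calculation has a barrier of 2.2 kcal/mol at PBE0-D3(BJ)/def2-SVP//B3LYP-D3(BJ)/def2-SVP in the gas phase, in electronic energy, above the separated molecules. Next comes a barrier of 5.6 kcal/mol at ωB97X-D/def2-SVP//B3LYP-D3(BJ)/def2-SVP in the gas phase, in electronic energy, above the separated molecules. Then comes a barrier of 9.1 kcal/mol at ωB97X-D/6-311+G(d,p)//B3LYP-D3(BJ)/def2-SVP in the gas phase, in electronic energy, above the separated molecules. The series closes with a barrier of 8.2 kcal/mol at M06-2X/6-311+G(d,p)//B3LYP-D3(BJ)/def2-SVP in the gas phase, in electronic energy, above the separated molecules.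

One question remains open: what separates the two sides of the reaction at each of these levels? The optimisation's own level gives a reaction energy of -29.0 kcal/mol at B3LYP-D3(BJ)/def2-SVP in the gas phase, in electronic energy, between the separate, relaxed molecules of the two sides. The order stays as before, and the calculation has a reaction energy of -35.6 kcal/mol at PBE0-D3(BJ)/def2-SVP//B3LYP-D3(BJ)/def2-SVP in the gas phase, in electronic energy, between the separate, relaxed molecules of the two sides. Next comes a reaction energy of -35.9 kcal/mol at ωB97X-D/def2-SVP//B3LYP-D3(BJ)/def2-SVP in the gas phase, in electronic energy, between the separate, relaxed molecules of the two sides. Then comes a reaction energy of -30.9 kcal/mol at ωB97X-D/6-311+G(d,p)//B3LYP-D3(BJ)/def2-SVP in the gas phase, in electronic energy, between the separate, relaxed molecules of the two sides. The series closes with a reaction energy of -34.2 kcal/mol at M06-2X/6-311+G(d,p)//B3LYP-D3(BJ)/def2-SVP in the gas phase, in electronic energy, between the separate, relaxed molecules of the two sides.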